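The groups at the reacting atoms can be read straight off the drawing: `CO[B:7](OC)[CH2:9][C:5]#[CH:4].FC(F)(F)[CH:1]=[O:2]>>CO[B:7](OC)[O:2][C@H:1](C(F)(F)F)[CH:4]=[C:5]=[CH2:9]`. The step drawn here, read from left to right, is a propargylboration of an aldehyde, in which the far end of the triple bond takes the carbonyl carbon over a ring of six. Two molecules stand on the left. One is a propargyl boronic ester, `[CH:4]#[C:5][CH2:9][B:7](OC)OC`. Its boron, B7, carries two methoxy groups and is bonded to the methylene carbon C9. C9 is attached to C5, the inner carbon of the triple bond C4-C5, and the outer carbon C4 bears a hydrogen. The other molecule is trifluoroacetaldehyde, `[O:2]=[CH:1]C(F)(F)F`. Its carbonyl carbon C1 bears the trifluoromethyl group and a hydrogen, and its oxygen O2 is double-bonded to C1. One molecule stands on the right, `[CH2:9]=[C:5]=[CH:4][C@H:1]([O:2][B:7](OC)OC)C(F)(F)F`, a borate ester that also contains an allene. Two bonds are new on this side: C4-C1 joins the alkyne end to the old carbonyl carbon, and B7-O2 joins boron to the old carbonyl oxygen. One bond is gone: C9-B7, the link between boron and carbon. O2-C1 drops to a single bond. C5-C9 rises to a double bond, and C4-C5 is drawn double on the product side. The chain of C4, C5 and C9 is now the allene, and it ends in a methylene at C9. C1 is now a stereocentre, drawn as one mirror form. The class is one in which two molecules become one; for both reaction energies the reactant side's energy is taken off the product side's: a difference between the separate, relaxed molecules of the two sides; the level is B3LYP-D3(BJ)/def2-SVP in the gas phase, for geometries and harmonic frequencies too. For this step the calculation gives a reaction energy of -57.4 kcal/mol in electronic energy and of -54.3 kcal/mol with zero-point energy: its correction is +3.1 kcal/mol. Every vibration keeps some energy even at absolute zero, its zero-point energy; one molecule made from two has more vibrations than the two had together. Over all 22,029 computed steps in which two molecules become one, whatever their class, none larger than 28 non-hydrogen atoms, the median of the corrections is +4.5 kcal/mol and four in five fall between +3.4 kcal/mol and +5.6 kcal/mol; for a similar step of a class not counted here: add 4.5 kcal/mol to its electronic reaction energy; margin 1.1 kcal/mol. That count is mostly of cycloadditions, though, and a whole class of any kind can lie outside its margin. Set apart as this class, 34 counted steps show a median correction of +3.6 kcal/mol, with +3.1 kcal/mol to +4.2 kcal/mol for four in five; the step told here stands at the lower end of that range. To estimate the reaction energy with zero-point energy of a further step of this class, add 3.6 kcal/mol to its electronic reaction energy and allow 0.6 kcal/mol, as far as that range reaches from the median; the two margins come from how far the corrections scatter; the error of the level itself is in neither. On this step the coarser rule gives -52.9 kcal/mol against -54.3 kcal/mol computed: 1.4 kcal/mol apart, outside the coarser rule's margin of 1.1 kcal/mol. Worked with the class's median, -57.4 kcal/mol plus 3.6 kcal/mol comes to -53.8 kcal/mol, 0.5 kcal/mol from the computed -54.3 kcal/mol, inside the class's margin of 0.6 kcal/mol; here the class's rule comes nearer.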